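`[CH:8]#[N+:9][O-:1].CC[C:7](C)=[CH2:4]>>CC[C@@:7]1(C)[O:1][N:9]=[CH:8][CH2:4]1`

`C=C[C:8]#[N+:9][O-:1].CC[C:7](C)=[CH2:4]>>C=C[C:8]1=[N:9][O:1][C@:7](C)(CC)[CH2:4]1`

Each of the two reactions drawn here, read from left to right, is a 1,3-dipolar cycloaddition of a nitrile oxide to an alkene.

Both reactions use the same alkene, and a plain one it is: C4 is a methylene end, and C7 carries a methyl and an ethyl group. The partner in both is a nitrile oxide, a chain of C8, N9 and O1 with a triple bond from C8 to N9, a positive charge on N9 and a negative charge on O1. The same two new bonds form in both reactions: C8-C4 and O1-C7. No two atoms come apart, but C4-C7 drops to a single bond and C8-N9 drops to a double bond. One group is changed between the two reactions, and it is the group on C8. The hydrogen member has a hydrogen there; the vinyl member has a vinyl group. That group sits directly on a reacting carbon, the C8 of the new C8-C4 bond. Its own double bond is drawn the same on both sides of the arrow. Each product is a neutral five-membered ring of O1, N9, C8, C4 and C7, with a double bond between N9 and C8. C7 keeps its methyl and ethyl groups, and C4 is now a ring methylene. The hydrogen or vinyl group stays on C8, outside the ring.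

Electronic energy and the gas phase apply to every barrier here; the zero of both barriers is the separated molecules; at 1.0 kcal/mol or less a gap counts as too close to call; each structure is the one optimised at B3LYP-D3(BJ)/def2-SVP, whatever the level of its energy. At B3LYP-D3(BJ)/def2-SVP, the hydrogen member has a barrier of 9.5 kcal/mol and the vinyl member one of 7.4 kcal/mol: the vinyl member has the lower barrier, by 2.1 kcal/mol. At ωB97M-V/def2-TZVP the barrier is 14.3 kcal/mol for the hydrogen member and 12.4 kcal/mol for the vinyl member, a gap of 1.9 kcal/mol with the vinyl member as the lower. Set against B3LYP-D3(BJ)/def2-SVP, ωB97M-V/def2-TZVP moves the hydrogen member's barrier by +4.8 kcal/mol and the vinyl member's by +5.0 kcal/mol; the gap between the two, counted as the vinyl member's barrier less the hydrogen member's, changes from -2.1 kcal/mol to -1.9 kcal/mol, by 0.2 kcal/mol. Across 781 counted pairs of 884 reactions in this class, barriers move by 4.8 kcal/mol in the median, gaps by 0.3 kcal/mol, each taken without its sign; in eight of ten pairs the gap moves by 0.6 kcal/mol at most; among the 445 pairs with a called gap at B3LYP-D3(BJ)/def2-SVP the order is the same at ωB97M-V/def2-TZVP for 409, the other way round for none and too close to call for 36; this pair is one of those counted. Where a further pair of the class comes in, the gap at ωB97M-V/def2-TZVP is usually found within 0.6 kcal/mol of the gap at B3LYP-D3(BJ)/def2-SVP; a barrier by itself moves by 4.8 kcal/mol in the median, at least twice as far as a gap (0.3 kcal/mol); these numbers are on the change of level alone, not on how true either level is. For this pair the gap's move is 0.2 kcal/mol: within the 0.6 kcal/mol that covers eight cases of ten; and the order stands: the lower barrier is the vinyl member's at B3LYP-D3(BJ)/def2-SVP and at ωB97M-V/def2-TZVP.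

How often such an estimate holds was counted on some computed cases of the class; for further cases it may hold less often.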